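`C[C:5]([CH3:7])=[CH:1][CH-:10][N+:3]#[C:4]c1cccc([N+](=O)[O-])c1`

The bond to be made is H7-C4 and the bond to be broken is H7-C7, in the reaction `C[C:5]([CH3:7])=[CH:1][CH-:10][N+:3]#[C:4]c1cccc([N+](=O)[O-])c1>>C[C:5](=[CH2:7])/[CH:1]=[CH:10]\[N:3]=[CH:4]\c1cccc([N+](=O)[O-])c1`. As drawn, from left to right, this step is a [1,6] shift of hydrogen from a methyl group, cis to the dipole on the far carbon of the vinyl group, to the nitrile carbon of a C-vinyl nitrile ylide, giving a 2-azatriene. In the reactant, C10 bears one hydrogen and a formal negative charge, and its neighbour N3 bears a formal positive charge and is joined to C4 by a triple bond. C4 carries no hydrogen; its other substituent is a phenyl ring with a nitro group meta to the point of attachment. On its other side, C10 is bonded to C1, which bears one hydrogen and is joined to C5 by a double bond. C5 carries two methyl groups, and one of these, with C7 as its carbon, holds H7. The six atoms from C7 to C4 form an open chain in the order C7, C5, C1, C10, N3, C4. In the product, C4 bears the former H7 beside the aryl group and is joined to N3 by a double bond, and neither C10 nor N3 bears a formal charge. C7-C5 rises to a double bond, which makes C7 a methylene end. C5-C1 drops to a single bond. C1-C10 rises to a double bond, and C1 and C10 each keep one hydrogen. In this class one molecule passes through the saddle point; level, geometries and harmonic frequencies: B3LYP-D3(BJ)/def2-SVP, gas phase; both barriers count from the reactant at its lowest located minimum. A barrier with zero-point energy is the electronic barrier plus the change in the energy that vibrations retain at absolute zero. The electronic barrier of this step, 12.5 kcal/mol, becomes 10.3 kcal/mol with zero-point energy: the correction amounts to -2.2 kcal/mol. Four in five corrections among 166 counted steps of this class fall between -2.5 kcal/mol and -2.0 kcal/mol; the median is -2.2 kcal/mol; the step told here lies inside that range. For a further step of the class: its electronic barrier less 2.2 kcal/mol, margin 0.3 kcal/mol: enough in at least four of five counted steps. Applied here the rule yields 10.3 kcal/mol, the calculation 10.3 kcal/mol; that leaves 0.0 kcal/mol, which is inside the margin.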